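`[CH:8]#[N+:7][NH-:6].CC(=O)OC[C:1]1=[CH:2]CCC1`

The ring of atoms in which the bonds change at the saddle point has five members, C8, N7 and N6 from one molecule and C1 and C2 from the other, in the reaction `[CH:8]#[N+:7][NH-:6].CC(=O)OC[C:1]1=[CH:2]CCC1>>CC(=O)OC[C@@:1]12CCC[C@@H:2]1[CH:8]=[N:7][NH:6]2`. As drawn, from left to right, this step is a 1,3-dipolar cycloaddition of a nitrile imine to an alkene.

In `[CH:8]#[N+:7][NH-:6]` the atoms run C8, N7, N6, with a formal positive charge on N7 and a formal negative charge on N6. In `CC(=O)OC[C:1]1=[CH:2]CCC1` the ring carbons C1 and C2 share the double bond; C1 carries the methylene that links it to the ester group, and C2 carries a hydrogen. Two bonds form, C8-C2 and N6-C1, and C2-C1 drops to a single bond. C8-N7 is drawn triple on the left and double on the right.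

The saddle point and the minima on both sides were optimised at B3LYP-D3(BJ)/def2-SVP, and every other level here is a single point on those geometries. Three questions are open. How high does the saddle point stand above the starting molecules? How much does that number depend on where it is counted from? And what do other levels give on those structures?

The setting, unless another is named: electronic energy, B3LYP-D3(BJ)/def2-SVP, the gas phase, with a barrier measured from the separated molecules. The calculation finds a barrier that comes to 0.5 kcal/mol in electronic energy above the separated molecules at B3LYP-D3(BJ)/def2-SVP in the gas phase. For the whole step it has a -67.9 kcal/mol reaction energy in electronic energy between the separate, relaxed molecules of the two sides at B3LYP-D3(BJ)/def2-SVP in the gas phase. A second starting point lies on the way in, and from there the path has a barrier that comes to 12.0 kcal/mol in electronic energy above the complex of the two partners at B3LYP-D3(BJ)/def2-SVP in the gas phase. Counted from the complex of the two partners the barrier in electronic energy at B3LYP-D3(BJ)/def2-SVP in the gas phase is 11.5 kcal/mol higher than counted from the separated molecules. The depth of the complex is no sharp number here: in a double-zeta basis close partners borrow each other's basis functions, and that lowers both the complex and the transition state by a few kcal/mol against the separated molecules.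

That leaves the third question. Next comes a barrier that comes to 9.0 kcal/mol in electronic energy above the separated molecules at B3LYP/6-31G(d)//B3LYP-D3(BJ)/def2-SVP in the gas phase. For the whole step, that single point returns a -60.2 kcal/mol reaction energy in electronic energy between the separate, relaxed molecules of the two sides at B3LYP/6-31G(d)//B3LYP-D3(BJ)/def2-SVP in the gas phase. With B3LYP-D3(BJ)/def2-SVP as the reference, B3LYP/6-31G(d)//B3LYP-D3(BJ)/def2-SVP gives a barrier, counted from the separated molecules, that is 8.5 kcal/mol higher, in electronic energy in the gas phase.

The last single point brings a barrier that comes to 8.2 kcal/mol in electronic energy above the separated molecules at ωB97X-D/def2-TZVP//B3LYP-D3(BJ)/def2-SVP in the gas phase. Beside it stands a -69.0 kcal/mol reaction energy in electronic energy between the separate, relaxed molecules of the two sides at ωB97X-D/def2-TZVP//B3LYP-D3(BJ)/def2-SVP in the gas phase. With B3LYP-D3(BJ)/def2-SVP as the reference, ωB97X-D/def2-TZVP//B3LYP-D3(BJ)/def2-SVP gives a barrier, counted from the separated molecules, that is 7.7 kcal/mol higher, in electronic energy in the gas phase.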